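In `C[Si](C)(C)C[C@H:2]1[C:9](=O)[CH:8]=[C:3]1Cl>>C[Si](C)(C)C/[CH:2]=[C:3](\Cl)[CH:8]=[C:9]=O`, the bond that has to break is C9-C2, and no bond forms between atoms that were apart. The reactant is a four-membered ring of C2, C9, C8 and C3. C9 is the carbonyl carbon, C3 bears the chlorine, and C2 bears the trimethylsilylmethyl group. When C9-C2 breaks, the ring opens to a chain of four carbons: C2, C3, C8 and C9. The bonds of that chain are redrawn in the same step: C3-C2 rises to a double bond, C9-C8 rises to a double bond, and C8-C3 drops to a single bond. C9 ends with double bonds to C8 and to oxygen, and the chlorine stays on C3. The step drawn here, read from left to right, is an electrocyclic ring opening of a cyclobutenone to a vinylketene.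

The path between these two structures passes over a saddle point, and the height of that saddle point can be quoted in several ways, all of them correct. How high is it? From which minimum is it counted? How far does the number move when the same geometries are taken to other levels of theory?

Barriers are counted from the reactant at its lowest located minimum; unless something else is named they are given in electronic energy, in the gas phase, at ωB97M-V/def2-TZVP//B3LYP-D3(BJ)/def2-SVP. On that convention the calculation arrives at a barrier of 25.3 kcal/mol above the reactant at its lowest located minimum, in electronic energy at ωB97M-V/def2-TZVP//B3LYP-D3(BJ)/def2-SVP in the gas phase. The path itself also ends in a minimum on the reactant side, and this is a starting point of its own. For that zero the computed height is a barrier of 24.2 kcal/mol above the minimum at the reactant end of the path, in electronic energy at ωB97M-V/def2-TZVP//B3LYP-D3(BJ)/def2-SVP in the gas phase.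

The saddle point and the minima can now keep their geometries while the energy method changes. The barrier in electronic energy above the reactant at its lowest located minimum in the gas phase, always with the saddle point and the minima on both sides as optimised at B3LYP-D3(BJ)/def2-SVP, comes to 21.4 kcal/mol at B3LYP-D3(BJ)/def2-SVP, 23.8 kcal/mol at B3LYP/6-31G(d), 20.3 kcal/mol at B3LYP-D3(BJ)/def2-TZVP and 25.3 kcal/mol at ωB97M-V/def2-TZVP. The level that produced the geometries can also serve as the reference for a direct comparison. With B3LYP-D3(BJ)/def2-SVP as the reference, B3LYP/6-31G(d)//B3LYP-D3(BJ)/def2-SVP gives a barrier, counted from the reactant at its lowest located minimum, that is 2.4 kcal/mol higher, in electronic energy in the gas phase. With B3LYP-D3(BJ)/def2-SVP as the reference, B3LYP-D3(BJ)/def2-TZVP//B3LYP-D3(BJ)/def2-SVP gives a barrier, counted from the reactant at its lowest located minimum, that is 1.1 kcal/mol lower, in electronic energy in the gas phase.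

Where does the step lead? The open chain at the far end of the path supplies the answer. The path closes with a reaction energy between the minima at the two ends of the path, in electronic energy at B3LYP-D3(BJ)/def2-SVP in the gas phase that comes to -4.5 kcal/mol. The step ends with a reaction energy between the minima at the two ends of the path, in electronic energy at ωB97M-V/def2-TZVP//B3LYP-D3(BJ)/def2-SVP in the gas phase that comes to -2.8 kcal/mol.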